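Which bonds change in the step `O=C1CC[N+:3](=[CH2:9])[N-:8]1.CO[C:4]#[C:7]C>>CO[C:4]1=[C:7](C)[N:8]2C(=O)CC[N:3]2[CH2:9]1`, and what barrier does the calculation give it?

In `[CH2:9]=[N+:3]1CCC(=O)[N-:8]1` the reacting atoms are the methylene end C9, double-bonded to the positively charged N3, and the negatively charged N8, which is bonded to N3 and to a carbonyl carbon. N3 and N8 stand in a five-membered ring with that carbonyl group and two methylene groups. In `C[C:7]#[C:4]OC` the triple bond C4-C7 carries a methoxy group on C4 and a methyl group on C7.

The step drawn here, read from left to right, is a 1,3-dipolar cycloaddition of an azomethine imine to an alkyne.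

Two bonds form: C9-C4 joins the methylene end to the carbon with the methoxy group, and N8-C7 joins the negatively charged nitrogen to the carbon with the methyl group. C9-N3 drops to a single bond. C4-C7 drops to a double bond, with the methoxy group still on C4 and the methyl group still on C7. The product `CO[C:4]1=[C:7](C)[N:8]2C(=O)CC[N:3]2[CH2:9]1` carries no formal charges and has a new five-membered ring of C9, C4, C7, N8 and N3, fused to the carbonyl-bearing ring through the two nitrogens.

Electronic energies in the gas phase, barriers from the separated molecules; both levels on geometries from B3LYP-D3(BJ)/def2-SVP. From M06-2X/def2-TZVP to ωB97M-V/def2-TZVP this step's barrier goes from 10.8 kcal/mol to 9.3 kcal/mol: by -1.5 kcal/mol. For that change the class's median is -1.1 kcal/mol over 392 steps computed alike; eight of ten lie between -1.6 kcal/mol and -0.5 kcal/mol; this step lies inside that span. For a next step computed alike expect the barrier at ωB97M-V/def2-TZVP within 0.6 kcal/mol of its barrier at M06-2X/def2-TZVP plus the class's median: it held in eight of ten or more of these steps. Taken as it is, this step's barrier at M06-2X/def2-TZVP misses the one at ωB97M-V/def2-TZVP by 1.5 kcal/mol; after the median is added the sum, 9.7 kcal/mol, stands 0.4 kcal/mol away, within the allowance. The 392 steps counted include this step.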